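`O=[C:1]=[CH:2]Cl.CC[C:8](C)=[C:5]=O>>CC[C@:8]1(C)[C:1](=O)[C@H:2](Cl)[C:5]1=O`

`CO[CH:2]=[C:1]=O.CC[C:8](C)=[C:5]=O>>CC[C@:8]1(C)[C:1](=O)[C@H:2](OC)[C:5]1=O`

The pair shown is made of two reactions of a single class: from left to right as drawn, a [2+2] cycloaddition of two ketenes to a cyclobutane-1,3-dione each time.

Both reactions have the same partner on the left-hand side, the ketene in which C5 carries the oxygen and is double-bonded to C8, with C8 bearing a methyl and an ethyl group. Beside it, each left-hand side holds a second ketene, in which C1 carries the oxygen and is double-bonded to C2, with C2 bearing one hydrogen and one further group. In the chloro member that group is a chlorine atom; in the methoxy member it is a methoxy group, attached through its oxygen. The right-hand side of each reaction is a single molecule, a four-membered carbon ring with two carbonyl groups across from each other. Two bonds form, and they are the same in both members: C2-C5 and C1-C8. C2-C1 drops to a single bond, and C8-C5 drops to a single bond. The ring thus runs C1, C2, C5, C8 and back to C1. The one group that is changed sits on C2 on both sides, directly on an atom whose bonds change: on the left at the end of the double bond to C1, on the right at a ring carbon between the carbonyl carbons C1 and C5.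

Lower means further towards the negative; at 1.0 kcal/mol or less apart, two reaction energies are too close to call; both reaction energies are defined alike: the difference between the separate, relaxed molecules of the two sides, with the left-hand side subtracted; structures are not part of the comparison: reactants and products are those optimised at B3LYP-D3(BJ)/def2-SVP for both levels; the four reaction energies are electronic energies, computed for the gas phase.

Taken at B3LYP-D3(BJ)/def2-SVP, the reaction energy is -35.0 kcal/mol in the chloro member's case and -36.4 kcal/mol in the methoxy member's; the difference comes to 1.4 kcal/mol, and the lower value belongs to the methoxy member.

At ωB97M-V/def2-TZVP the chloro member shows a reaction energy of -34.9 kcal/mol, the methoxy member one of -37.0 kcal/mol; the methoxy member's reaction energy is the lower of the two, by 2.1 kcal/mol.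

On paper, the methoxy member's reaction forwards and the chloro member's backwards add up to an exchange, whose energy is the methoxy member's reaction energy less the chloro member's.

The shifts from B3LYP-D3(BJ)/def2-SVP to ωB97M-V/def2-TZVP are +0.1 kcal/mol (the chloro member) and -0.6 kcal/mol (the methoxy member); the difference between the two changes by 0.7 kcal/mol, from -1.4 kcal/mol to -2.1 kcal/mol.

Within the class (31 counted pairs from 32 reactions), the median shift of a reaction energy is 0.6 kcal/mol in size, the median change of a difference 0.7 kcal/mol; eight in ten differences change by 1.4 kcal/mol or less; 25 pairs can be ranked at B3LYP-D3(BJ)/def2-SVP, and at ωB97M-V/def2-TZVP the ranking is unchanged in 24, reversed in none and lost, as too close, in 1; that count includes this pair.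

For one more pair from the class, the difference at B3LYP-D3(BJ)/def2-SVP serves as the estimate at ωB97M-V/def2-TZVP, to within 1.4 kcal/mol eight times out of ten; of the 25 ranked pairs the ranking survives in 24; in this class one reaction energy alone shifts no more than a difference changes: 0.6 kcal/mol against 0.7 kcal/mol in the median; the counts compare one setting with the other and give no verdict on either level.

In this pair the difference changes by 0.7 kcal/mol, within the rule's 1.4 kcal/mol; the methoxy member stays the lower member, at B3LYP-D3(BJ)/def2-SVP and at ωB97M-V/def2-TZVP.

How often such an estimate holds was counted on some computed cases of the class; for further cases it may hold less often.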